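What can anyone say before a single energy is known? Start with the two molecules as drawn. One is the nitrile oxide `Fc1cccc([C:2]#[N+:8][O-:1])c1`: C2 carries a phenyl ring with a fluorine on it, N8 stands next to C2, and O1 sits at the end of the chain with the formal negative charge. The other is the alkyne `CS[C:5]#[C:6]C`: C5 carries the methylthio group, C6 carries a methyl group, and the triple bond joins the two. Each end of the alkyne thus has one substituent, and the two substituents differ.

What has to be settled, then, is which alkyne carbon meets which end of the nitrile oxide. One way is `Fc1cccc([C:2]#[N+:8][O-:1])c1.CS[C:5]#[C:6]C>>CS[c:5]1[o:1][n:8][c:2](-c2cccc(F)c2)[c:6]1C`: C2-C6 forms, O1-C5 forms, and the methylthio-bearing carbon ends up bonded to oxygen. The other way is `Fc1cccc([C:2]#[N+:8][O-:1])c1.CS[C:5]#[C:6]C>>CS[c:5]1[c:2](-c2cccc(F)c2)[n:8][o:1][c:6]1C`: C2-C5 forms, O1-C6 forms, and the methylthio-bearing carbon ends up bonded to carbon. Each way closes a ring of five atoms, and the methylthio and methyl groups trade places between the two products.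

The drawings alone leave the choice open, and all that can be offered at this stage is an expectation. The forecaster reasoned that C2 would be the electrophilic end of the nitrile oxide and O1 the nucleophilic end. The forecaster reasoned that the sulfur lone pair would push electron density onto C6 and leave C5 better suited to accept the oxygen. It thought that the new bond from C2 should go to C6. It argued that the opposite pairing would fight the polarization of both partners. The forecaster expected that the methylthio-bearing carbon at oxygen path would have the lower barrier. The forecaster judged that sulfur as a weaker donor than oxygen or nitrogen would still leave a gap between the two barriers.

Here the level is ωB97M-V/def2-TZVP//B3LYP-D3(BJ)/def2-SVP in the gas phase, energies are told in electronic energy and a barrier is measured from the separated molecules, save where something else is named. The blind forecast that the methylthio-bearing carbon at oxygen path would have the lower barrier does not hold: the barrier in electronic energy above the separated molecules at ωB97M-V/def2-TZVP//B3LYP-D3(BJ)/def2-SVP in the gas phase on the methylthio-bearing carbon at oxygen path, 17.1 kcal/mol, is higher than that on the methylthio-bearing carbon at carbon path, 14.3 kcal/mol. As for the size of the gap, the blind forecast of 2.5 kcal/mol for the gap by which the methylthio-bearing carbon at oxygen path would lie below the other, both barriers taken in electronic energy above the separated molecules at ωB97M-V/def2-TZVP//B3LYP-D3(BJ)/def2-SVP in the gas phase, came out 5.3 kcal/mol too large.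

Barriers alone leave open what the two transition states look like. How far apart are the reacting atoms? In both paths they form a ring of five atoms at the transition state. In the calculation, the optimised structure has C2-C6 at 2.19 Å and O1-C5 at 2.54 Å at the transition state of the methylthio-bearing carbon at oxygen path. The rival structure shows C2-C5 at 2.28 Å and O1-C6 at 2.28 Å at the transition state of the methylthio-bearing carbon at carbon path.

A distance is one measure, and a bond order is another: the bond orders are of Wiberg's kind, in the IAO basis, at B3LYP-D3(BJ)/def2-SVP. How far has each new bond come at these saddle points? C2-C6 has made 23% of its change in bond order at the transition state of the methylthio-bearing carbon at oxygen path, and O1-C5 has made 14% of its change in bond order. On the rival path, C2-C5 has made 20% of its change in bond order at the transition state of the methylthio-bearing carbon at carbon path, and O1-C6 has made 17% of its change in bond order. Are the two new bonds of that path in balance? At the transition state of the methylthio-bearing carbon at carbon path, C2-C5 and O1-C6 are about equally far along. And where do the two saddle points stand between reactants and products? The transition state is early in both paths.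

With the geometries in hand, what can be said of the two paths as a pair? The methylthio-bearing carbon at carbon path is favoured over the methylthio-bearing carbon at oxygen path, of the paths computed. How large is the separation? The barrier in electronic energy above the separated molecules at ωB97M-V/def2-TZVP//B3LYP-D3(BJ)/def2-SVP in the gas phase of the methylthio-bearing carbon at oxygen path lies 2.8 kcal/mol above that of the methylthio-bearing carbon at carbon path.

Do the products differ as well, or only the transition states? In the calculation, the reaction energy in electronic energy between the separate, relaxed molecules of the two sides at ωB97M-V/def2-TZVP//B3LYP-D3(BJ)/def2-SVP in the gas phase on the methylthio-bearing carbon at carbon path, -85.2 kcal/mol, is lower than that on the methylthio-bearing carbon at oxygen path, -82.3 kcal/mol.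

A sceptic also asks how much hangs on the method. The geometries come from a second one, and there the barrier in electronic energy above the separated molecules at B3LYP-D3(BJ)/def2-SVP in the gas phase on the methylthio-bearing carbon at oxygen path, 12.0 kcal/mol, is higher than that on the methylthio-bearing carbon at carbon path, 10.5 kcal/mol.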